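`C[C@:4]1([N+](=O)[O-])[CH:1]=[CH:8][O:3]1`

The bonds at stake are the four that join the ring atoms O3, C4, C1 and C8 in `C[C@:4]1([N+](=O)[O-])[CH:1]=[CH:8][O:3]1>>C/[C:4]([N+](=O)[O-])=[CH:1]/[CH:8]=[O:3]`. O3-C4 breaks. O3-C8 rises to a double bond. C1-C4 rises to a double bond. C8-C1 drops to a single bond.

The reactant holds a four-membered ring with one oxygen atom. C4 carries the methyl group and the nitro group, and both groups stay on it in the product. The chain of the product runs from C4 through C1 to C8, and O3 ends it as a carbonyl oxygen. Nothing is added and nothing leaves: reactant and product are isomers.

As drawn, from left to right, this step is a four-electron ring opening of a 2H-oxete.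

That settles what changes. What stays open is what the change costs. How high does the saddle point between these two structures stand? And when one speaks of the barrier of this step, is that one number, or several, according to the kind of energy quoted?

The height needs a convention. Barriers are counted from the reactant at its lowest located minimum; unless something else is named they are given in electronic energy, in the gas phase, at ωB97M-V/def2-TZVP//B3LYP-D3(BJ)/def2-SVP. On that footing, the calculation gives a barrier of 29.8 kcal/mol in electronic energy above the reactant at its lowest located minimum at ωB97M-V/def2-TZVP//B3LYP-D3(BJ)/def2-SVP in the gas phase.

What happens to that height once the molecule is allowed to vibrate? Zero-point energy is the energy of vibration that a molecule retains even in its vibrational ground state. With it counted in, the step has a barrier of 27.8 kcal/mol in electronic energy with zero-point energy above the reactant at its lowest located minimum at ωB97M-V/def2-TZVP//B3LYP-D3(BJ)/def2-SVP in the gas phase. Going from electronic energy to electronic energy with zero-point energy at B3LYP-D3(BJ)/def2-SVP in the gas phase lowers the barrier, counted from the reactant at its lowest located minimum, by 1.9 kcal/mol.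

What does enthalpy make of the step? Here the step has a barrier of 27.9 kcal/mol in enthalpy above the reactant at its lowest located minimum at ωB97M-V/def2-TZVP//B3LYP-D3(BJ)/def2-SVP in the gas phase. Going from electronic energy to enthalpy at B3LYP-D3(BJ)/def2-SVP in the gas phase lowers the barrier, counted from the reactant at its lowest located minimum, by 1.8 kcal/mol.

Which number belongs to free energy? Taking all modes as harmonic, at the pressure standard state, the calculation finds a barrier of 27.8 kcal/mol in free energy (harmonic, 1 atm) above the reactant at its lowest located minimum at ωB97M-V/def2-TZVP//B3LYP-D3(BJ)/def2-SVP in the gas phase. Going from electronic energy to free energy (harmonic, 1 atm) at B3LYP-D3(BJ)/def2-SVP in the gas phase lowers the barrier, counted from the reactant at its lowest located minimum, by 2.0 kcal/mol. At the concentration standard state, the step has a barrier of 27.8 kcal/mol in free energy (harmonic, 1 M) above the reactant at its lowest located minimum at ωB97M-V/def2-TZVP//B3LYP-D3(BJ)/def2-SVP in the gas phase. Going from electronic energy to free energy (harmonic, 1 M) at B3LYP-D3(BJ)/def2-SVP in the gas phase lowers the barrier, counted from the reactant at its lowest located minimum, by 2.0 kcal/mol.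

What of the low modes? Handled after Grimme, they give a barrier of 27.7 kcal/mol in free energy (low modes after Grimme, 1 atm) above the reactant at its lowest located minimum at ωB97M-V/def2-TZVP//B3LYP-D3(BJ)/def2-SVP in the gas phase. Going from electronic energy to free energy (low modes after Grimme, 1 atm) at B3LYP-D3(BJ)/def2-SVP in the gas phase lowers the barrier, counted from the reactant at its lowest located minimum, by 2.1 kcal/mol. At the concentration standard state, the same treatment brings a barrier of 27.7 kcal/mol in free energy (low modes after Grimme, 1 M) above the reactant at its lowest located minimum at ωB97M-V/def2-TZVP//B3LYP-D3(BJ)/def2-SVP in the gas phase. Going from electronic energy to free energy (low modes after Grimme, 1 M) at B3LYP-D3(BJ)/def2-SVP in the gas phase lowers the barrier, counted from the reactant at its lowest located minimum, by 2.1 kcal/mol.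

Where does the step lead? The step has a -18.0 kcal/mol reaction energy in electronic energy between the minima at the two ends of the path at ωB97M-V/def2-TZVP//B3LYP-D3(BJ)/def2-SVP in the gas phase. The path also shows a -22.5 kcal/mol reaction energy in electronic energy between the minima at the two ends of the path at B3LYP-D3(BJ)/def2-SVP in the gas phase.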